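`[H]/N=[C:8](/C)[NH:5][CH:2]=[O:6]`

C8-O6 has to be made and N5-C8 broken in `[H]/N=[C:8](/C)[NH:5][CH:2]=[O:6]>>[H]/N=[C:8](/C)[O:6]/[CH:2]=[N:5]/[H]`: what kind of step is this, and where does its barrier stand among the steps classed with it? The steps classed with this one are steps that start from one molecule, taken from two public data sets and computed anew; they share one pattern of bonds with it: a carbon-oxygen bond forms, a carbon-nitrogen bond breaks, a carbon-nitrogen single bond becomes a double bond and a carbon-oxygen double bond becomes a single bond. Of a structure only the changing bonds, and which of them have an atom in common, decide on membership; 10 non-hydrogen atoms is the largest member's size. The reactant is an open chain with a formyl group on N5: C2 bears one hydrogen and a double bond to O6, and N5 bears one hydrogen and joins C2 to C8. C8 carries a methyl group and a double bond to a nitrogen with one hydrogen, and that nitrogen stands outside the reacting atoms. C8 exchanges N5 for O6 as its neighbour, and O6 belongs to the formyl group on N5 itself. Within that group N5-C2 rises to a double bond and C2-O6 drops to a single bond. At the saddle point the reacting atoms C8, N5, C2 and O6 form a ring of four atoms. The product is again an open chain, with O6 as the new link between C8 and C2: C8 now bears the methyl group, its double bond to nitrogen and O6, while C2 bears its hydrogen, O6 and a double bond to N5, and N5 bears one hydrogen. Gas phase, electronic energies, barriers from the minimum at the reactant end of the path; the geometries come from B3LYP-D3(BJ)/def2-SVP. This step's barrier is 50.6 kcal/mol at B3LYP/def2-SVP and 50.3 kcal/mol at B3LYP-D3(BJ)/def2-SVP: it moves by -0.3 kcal/mol. For that change the class's median is +0.3 kcal/mol over 122 steps computed alike; eight of ten lie between -0.5 kcal/mol and +1.0 kcal/mol; this step lies inside that span. A small median move, +0.3 kcal/mol: the allowance is what to mind; for a next step computed alike expect the barrier at B3LYP-D3(BJ)/def2-SVP within 0.8 kcal/mol of its barrier at B3LYP/def2-SVP plus the class's median: of the steps counted, eight of ten or more bear that out. Taken as it is, this step's barrier at B3LYP/def2-SVP misses the one at B3LYP-D3(BJ)/def2-SVP by 0.3 kcal/mol; the sum with the median, 50.9 kcal/mol, is 0.6 kcal/mol off, within the allowance; for this one step adding the median widens the miss. This step belongs to the 122 steps counted.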